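`C[O:8][C@H:4]1CO[C@H]1[CH3:9]`

The bonds that change lie in a ring of four atoms: C4, C9, H9 and O8. In the reactant `C[O:8][C@H:4]1CO[C@H]1[CH3:9]` the methoxy oxygen O8 is bonded to the oxetane carbon C4, and C9 is the methyl carbon on the neighbouring ring carbon, the one that also bears the ring oxygen. H9 is one of the methyl hydrogens. The products are methanol and a bicyclic ether, `C1O[C@H]2[CH2:9][C@@H:4]12`, in which a three-membered carbon ring shares an edge with the oxetane. Reading the two drawings side by side, C4-C9 forms and O8-H9 forms, while C9-H9 breaks and O8-C4 breaks. C4 and C9 are not bonded to each other in the reactant; one carbon stands between them. Three questions are open. How stretched are the four bonds at the saddle point? Has the new carbon-carbon bond changed as much there as the other three? And how high is the barrier of such a four-atom exchange?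

The data set of Grambow, Pattanaik and Green gives the saddle point and the energies at B97-D3/def2-mSVP: electronic energies in the gas phase, each side as the set optimised it, the molecules of a side together as one complex. Ours, at B3LYP-D3(BJ)/def2-SVP on the set's geometries, are the bond orders (Wiberg, IAO basis), the IAO charges and any energy named at that level. The set checked that the motion of the imaginary mode fits the bonds that change, and it reports no path followed down from the saddle point.

On geometry, the optimised saddle point has lengths of 2.16 Å for C4-C9 and 1.17 Å for O8-H9 and 1.47 Å for C9-H9 and 2.21 Å for O8-C4 at the transition state. For scale, the two bonds that break show a C9-H9 distance of 1.10 Å in the reactant and an O8-C4 distance of 1.41 Å. The two that form show a C4-C9 distance of 1.53 Å in the products' complex and an O8-H9 distance of 0.97 Å.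

Distances of different bond types are awkward to set against each other, and shares of the change in bond order serve the second question. For the bonds that break, C9-H9 has made 61% of its change in bond order at the transition state, and O8-C4 has made 64% of its change in bond order. For the hydrogen's new bond, O8-H9 has made 55% of its change in bond order. For the ring closure, C4-C9 has made 35% of its change in bond order. Accordingly, O8-C4 is further along than C4-C9 at the transition state. Over the whole set, the four forming and breaking bonds have made 54% of their change in bond order on average at the transition state, and the transition state is central.

Does charge build up where bonds are given up with the carbon-carbon bond at this stage? The analysis assigns -0.38 e on O8 in the reactant and -0.39 e on C9. It assigns -0.51 e on O8 at the transition state and -0.49 e on C9.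

There remain the energies. The forward step has a barrier above the reactant that comes to 95.5 kcal/mol. The two sides differ by a reaction energy of 34.5 kcal/mol. The way back has a reverse barrier above the products' complex that comes to 61.0 kcal/mol.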